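In `C=C/[CH:6]=[N+:5](/C)[O-:9].C1COC([C:2]#[CH:4])O1>>C=C[C@H:6]1[N:5](C)[O:9][C:2](C2OCCO2)=[CH:4]1`, C6 of the nitrone carries a vinyl group and a hydrogen, N5 next to it carries a methyl group, and O9 is the oxygen on N5; on the alkyne, C2 carries a dioxolane ring, joined through the ring carbon between its two oxygens, and C4 at the open end carries a hydrogen. The step drawn here, read from left to right, is a 1,3-dipolar cycloaddition of a nitrone to an alkyne. The nitrone is drawn with a formal positive charge on N5 and a formal negative charge on O9. Two bonds form: C6-C4 joins the carbon end of the nitrone to the alkyne carbon with the hydrogen, and O9-C2 joins the oxygen end to the alkyne carbon with the dioxolane ring. C6-N5 drops to a single bond, and C4-C2 drops from a triple to a double bond. The product is a neutral five-membered ring. In it C6 is a stereocentre bearing the vinyl group, a hydrogen, N5 and C4, C2 bears O9 and the dioxolane ring, and C4 bears one hydrogen. On geometries from B3LYP-D3(BJ)/def2-SVP throughout: electronic energies in the gas phase, with barriers from the complex of the two partners. This step's barrier is 20.2 kcal/mol at M06-2X/def2-TZVP and 19.0 kcal/mol at ωB97M-V/def2-TZVP: it moves by -1.2 kcal/mol. Among the 55 steps of its class computed alike the median move is -1.4 kcal/mol; between -2.1 kcal/mol and -1.0 kcal/mol lie eight of ten: this step lies inside that span. For a next step computed alike expect the barrier at ωB97M-V/def2-TZVP within 0.7 kcal/mol of its barrier at M06-2X/def2-TZVP plus the class's median: among the steps counted the allowance covered eight of ten or more. Left as it stands, this step's 20.2 kcal/mol at M06-2X/def2-TZVP lies 1.2 kcal/mol from its barrier at ωB97M-V/def2-TZVP; the class's median added gives a sum of 18.8 kcal/mol, 0.2 kcal/mol away: within the allowance. This step is not among the 55 steps counted.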